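`C[O:1]/[C:9](O)=[N:5]\[CH2:7]O`

Four atoms form the ring in which everything changes: O1, C9, N5 and C7. The reactant is `C[O:1]/[C:9](O)=[N:5]\[CH2:7]O`. In it O1 carries a methyl group and is bonded to C9; C9 bears a hydroxyl group and is double-bonded to N5; N5 holds the methylene carbon C7, which has a hydroxyl group of its own. O1 and C7 are the only neighbours in the ring that share no bond in the reactant.

What has to change to reach `C[O:1][CH2:7]O` and `O[C:9]#[N:5]`? C7-O1 forms. C7-N5 breaks. C9-O1 breaks. The C9-N5 double bond of the reactant is drawn as a triple bond in the product. So the methylene group is handed from nitrogen to the methoxy oxygen, and the molecule becomes two.

A drawing tells nothing about distances, so the next thing to know is how the three bonds stand at the saddle point. The calculation gives lengths of 2.11 Å for C7-O1 and 2.51 Å for C7-N5 and 1.47 Å for C9-O1 at the transition state.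

Lengths of different kinds of bond are hard to set against each other. How far has each bond changed? A common scale is needed for that: charges are IAO charges and bond orders are Wiberg bond orders in the IAO basis, at B3LYP-D3(BJ)/def2-SVP on the data set's geometries. On that scale C7-N5 stands at 73% of its change in bond order at the transition state, while C7-O1 stands at 29% of its change in bond order. For the two bonds at the methylene carbon: at the transition state, C7-N5 is further along than C7-O1. What about the other breaking bond? Here C9-O1 stands at 26% of its change in bond order at the transition state, and the bond order of C9-O1 at the transition state, 0.77, is larger than that of C7-N5, 0.27. Has the bond between C9 and N5 gained anything? The calculation finds a C9-N5 bond order of 2.14 at the transition state.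

With C7 held as these numbers say, where does the charge sit? The calculation puts C7 with a charge of 0.12 e and N5 with a charge of -0.59 e.

Does the saddle point look like the reactant or like the products? Averaged, the three forming and breaking bonds have made 43% of their change in bond order on average at the transition state, and the transition state is central.

Only now does the cost come into question, and a convention must be fixed before any energy is named: unless something else is named, an energy here is an electronic energy at B3LYP-D3/TZVP in the gas phase, and a barrier is counted from the reactant as the data set optimised it on its own. Bond orders and charges are ours, at B3LYP-D3(BJ)/def2-SVP on the geometries of the RGD1 data set; the energies are that set's own, at B3LYP-D3/TZVP; the set assigned the saddle point to this reaction with a trained classifier, and it reports no path followed from it at a DFT level.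

How high is the climb? The calculation gives a barrier in electronic energy at B3LYP-D3/TZVP in the gas phase (above the reactant as the data set optimised it on its own) that comes to 79.7 kcal/mol. How do the two sides compare? It gives a reaction energy of 24.9 kcal/mol in electronic energy at B3LYP-D3/TZVP in the gas phase (between the molecules of the two sides, each as the data set optimised it on its own). And the way back, from the two products to the four-membered ring? For that the calculation gives a 54.8 kcal/mol reverse barrier in electronic energy at B3LYP-D3/TZVP in the gas phase (above the separate products, each as the data set optimised it on its own).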